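Faced with `c1(nc(C)co1)N(C(CCC)=O)C[CH:7]=[CH2:9].[C:5](c1ccc(cc1)F)#[N+:4][O-:1]>>n1c(C)coc1N(C[C@H:7]1[O:1][N:4]=[C:5](c2ccc(cc2)F)[CH2:9]1)C(CCC)=O`, the forecaster reasoned that so strongly exothermic a step should have an early transition state, with the forming bonds long.

As drawn, the step is a cycloaddition of a nitrile oxide to a terminal alkene.

Reading the drawing as a bench chemist would, the alkene of the substrate sits at the end of an allyl group on the amide nitrogen. C9 is the terminal methylene, and C7 is joined to the methylene on that nitrogen. In the fluorophenyl nitrile oxide, C5 carries the aryl ring and N4 stands between C5 and O1. In the product, C9-C5 and C7-O1 are new bonds, and C5, N4, O1, C7 and C9 make up one ring.

The forecaster was given the drawings, the changing bonds, the method and what was asked, but no number. The forecaster argued that C5 should attack the unhindered terminal carbon C9, and that this carbon-carbon bond should run ahead. It expected O1 to close onto C7 at a noticeably longer contact, because the orbital of oxygen should be more contracted and C7 more hindered.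

For the height of the climb, the forecaster judged the alkene to be essentially unactivated. It reasoned that the amide nitrogen should tune the alkene only slightly through induction. The para-fluorine should do little to the nitrile oxide. The main cost should be bending the nitrile oxide, and early orbital overlap should pay part of that back. The forecaster pictured the large substrate stacking its oxazole or amide against the fluorophenyl ring, and it reasoned that this attraction should lower the barrier.

Now to the calculation.

The source of both energies and geometries is OrbMol v2 (a neural network potential). The potential imitates ωB97M-V/def2-TZVPD. A small network trained on related steps at the potential's target DFT level corrected both geometries and energies.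

Barriers are counted from the separate molecules, in gas-phase electronic energy.

The step as a whole carries a -55.0 kcal/mol reaction energy between the separated, relaxed molecules of the two sides.

For the climb itself the computation finds a barrier that comes to 10.1 kcal/mol, and the blind forecast of 10.0 kcal/mol for the barrier ended up 0.1 kcal/mol too low. A single starting conformer stands behind the barrier.

Next come the bonds. GFN2-xTB supplied the Wiberg bond orders and the charges.

Among the bonds that were there in the reactants, the computed saddle point has C9-C7 with a bond order of 1.70 in the transition structure, C5-N4 with a bond order of 2.05 and N4-O1 with a bond order of 1.39.

On the charges, the substrate has given up electron density at the saddle point, and the fluorophenyl nitrile oxide has taken up electron density at the transition state.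

For comparison, the product has C9-C5 of length 1.51 Å at the path's product end and C7-O1 at 1.45 Å at the product end of the path.

Back at the transition state, the new carbon-carbon bond appears as C9-C5 with a bond order of 0.26 at the saddle point.

That contact measures C9-C5 at 2.19 Å in the transition state, and the guess of 2.22 Å for C9-C5 lay 0.03 Å too long.

The new carbon-oxygen bond appears in the optimised structure as C7-O1 with a bond order of 0.18.

That contact measures C7-O1 at 2.29 Å in the transition structure, and the forecast of 2.40 Å for C7-O1 proved 0.11 Å too long.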